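At the reactant end of the path nothing has yet moved, and the step as drawn reads `C[N:9]1[C:6](=[O:1])[C:7](=O)[CH:5]=[C:3]1c1cc(F)cc(F)c1>>C/[N:9]=[C:3](\c1cc(F)cc(F)c1)[CH:5]=[C:7]=O.[C-:6]#[O+:1]`. As drawn, from left to right, this step is a loss of carbon monoxide from a pyrrole-2,3-dione to an imidoylketene.

The reactant is a single five-membered ring of one nitrogen and four carbons, with a phenyl ring hanging off it. Walk round the five-membered ring from the nitrogen. N9 carries a methyl group and is bonded to C6 and to C3. C6 is a carbonyl carbon, doubly bonded to O1. Its neighbour C7 is another carbonyl carbon, so two carbonyl groups stand side by side in the ring. C7 is bonded on to C5, which carries one hydrogen and a double bond to C3. C3 closes the ring back to N9 and bears the aryl group: a phenyl ring with two fluorine atoms, both meta to the ring carbon attached to C3. C6 bears nothing beyond O1 and its two ring bonds.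

Now the bonds. Two bonds break: N9-C6 and C6-C7. These are the two bonds that hold C6 in the ring, so C6 leaves with O1 attached and nothing else. That pair is the carbon monoxide on the right of the arrow: C6-O1 rises to a triple bond, and the structure is drawn with a negative formal charge on C6 and a positive one on O1.

What stays behind is an open chain, running from the methyl group through N9, C3, C5 and C7 to the oxygen on C7. Three bonds in that chain change. N9-C3 rises to a double bond, which makes N9 an imine nitrogen. C5-C3 drops to a single bond. C7-C5 rises to a double bond, and C7 then has double bonds on both sides, one to C5 and one to its oxygen. N9 keeps its methyl group, C3 its aryl group and C5 its hydrogen. Every bond that changes its order joins two atoms already bonded in the reactant, and no pair of atoms unbonded there ends up bonded.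

Energies are electronic, at B3LYP-D3(BJ)/def2-SVP in the gas phase, counted from the minimum at the reactant end of the path; how far a bond has come means the share made of its change in Wiberg bond order between the path's two ends. 44.7 kcal/mol is the barrier, +37.2 kcal/mol the reaction energy. At the saddle point N9-C6 measures 2.09 Å (bond order 0.32) and C6-C7 measures 2.28 Å (bond order 0.24). 73%: so far, on the mean, the two breaking bonds have come at the saddle point; over 182 steps of the class, computed alike, the median is 74%, and the middle eight tenths run from 71% to 77%: this step lies inside that span. Up to a reaction energy of +37.8 kcal/mol, their median, these steps make up the less uphill half, with saddle points at a median of 73%; the other half at 75%: in this class the bonds have come less far at the saddle points of the less uphill steps; this step is of the less uphill half. Three classes, computed alike and ordered by their median reaction energies, each with that median and, behind it, the median of how far the bonds have come at its saddle points: a 1,3-dipolar cycloaddition of an azimine to an alkyne, 359 steps: -50.3 kcal/mol, 30%; a [2,3]-sigmatropic rearrangement of an allylic sulfoxide or selenoxide (the Mislow-Evans type), 96 steps: -10.2 kcal/mol, 45%; this step's class, 182 steps: +37.8 kcal/mol, 74%. Eight of ten or more of the steps of this step's class keep within 3 points of its median; allow for as much on a next step of the class; less far the less uphill that next step is. On the same geometries the more reliable ωB97M-V/def2-TZVP gives this step a reaction energy of +28.1 kcal/mol. At ωB97M-V/def2-TZVP the median reaction energy for this step's class would be about +29 kcal/mol in place of +37.8 kcal/mol. At ωB97M-V/def2-TZVP the median reaction energy for the [2,3]-sigmatropic rearrangement of an allylic sulfoxide or selenoxide would be about -1 kcal/mol in place of -10.2 kcal/mol. In solution an allylic sulfoxide is as a rule more stable than its sulfenate, so that rearrangement usually runs slightly uphill.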